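Of the two ways in which `[N-]=[N+]=Nc1ccc(C(F)(F)F)cc1` and `C#Cc1ncco1` can join into a triazole, which barrier belongs to which, and how do the two transition states differ?

Start with the reacting atoms as drawn. In `FC(F)(F)c1ccc([N:8]=[N+:2]=[N-:4])cc1` the azide chain runs N8, N2, N4. N8 carries a benzene ring with a trifluoromethyl group in the para position, N2 is the central atom, and N4 is the terminal nitrogen and bears no substituent. In `c1coc([C:7]#[CH:9])n1` the triple bond joins C7 to C9. C7 carries an oxazole ring, attached through the ring carbon between oxygen and nitrogen, and C9 carries a hydrogen atom. Each end of the azide chain can meet either end of the triple bond, and the fork lies in this pairing.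

Two bonds form on either path. On the substituted carbon at terminal nitrogen path, `FC(F)(F)c1ccc([N:8]=[N+:2]=[N-:4])cc1.c1coc([C:7]#[CH:9])n1>>FC(F)(F)c1ccc(-[n:8]2[n:2][n:4][c:7](-c3ncco3)[cH:9]2)cc1`, N8-C9 and N4-C7 form, and C7 bonds to the unsubstituted nitrogen N4. On the substituted carbon at substituted nitrogen path, `FC(F)(F)c1ccc([N:8]=[N+:2]=[N-:4])cc1.c1coc([C:7]#[CH:9])n1>>FC(F)(F)c1ccc(-[n:8]2[n:2][n:4][cH:9][c:7]2-c2ncco2)cc1`, N8-C7 and N4-C9 form, and C7 bonds to the aryl-bearing nitrogen N8. Both products hold a five-membered ring of N8, N2, N4, C7 and C9. C7 and N8 are directly bonded in the product of the substituted carbon at substituted nitrogen path, and C9 stands between them in the product of the substituted carbon at terminal nitrogen path.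

Three things are open. How far have the new bonds come at each transition state? What barrier does each path have? What separates the two saddle points?

The bond orders are of Wiberg's kind, in the IAO basis, at B3LYP-D3(BJ)/def2-SVP. Take the substituted carbon at terminal nitrogen path. Its reacting atoms form a ring of five atoms at the transition state. The optimised structure has 2.16 Å for N8-C9 and 2.23 Å for N4-C7 at the transition state of the substituted carbon at terminal nitrogen path. N8-C9 stands at 23% of its change in bond order, and N4-C7 stands at 21% of its change in bond order.

Now the substituted carbon at substituted nitrogen path, from the same two reactants. Here the computed saddle point has 2.29 Å for N8-C7 and 2.05 Å for N4-C9 at the transition state of the substituted carbon at substituted nitrogen path. N8-C7 stands at 18% of its change in bond order, and N4-C9 stands at 26% of its change in bond order.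

The barriers are the next question, and one convention covers them: unless something else is named, barriers are counted from the separated molecules and given in electronic energy, in the gas phase, at ωB97M-V/def2-TZVP//B3LYP-D3(BJ)/def2-SVP. Set side by side in the calculation, going from the substituted carbon at substituted nitrogen path to the substituted carbon at terminal nitrogen path raises the barrier in electronic energy above the separated molecules at ωB97M-V/def2-TZVP//B3LYP-D3(BJ)/def2-SVP in the gas phase by 1.2 kcal/mol, from 18.3 kcal/mol to 19.5 kcal/mol. As the verdict on the barriers, the substituted carbon at substituted nitrogen path is favoured over the substituted carbon at terminal nitrogen path, of the paths computed.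

What separates the saddle points? Begin with the balance between the two new bonds on each path. N4-C7 at the transition state of the substituted carbon at terminal nitrogen path, 2.23 Å, is longer than N8-C9, 2.16 Å. In terms of progress, at the transition state of the substituted carbon at terminal nitrogen path, N8-C9 and N4-C7 are about equally far along. For the other pair of forming bonds, N4-C9 at the transition state of the substituted carbon at substituted nitrogen path, 2.05 Å, is shorter than N8-C7, 2.29 Å.

Where do the saddle points stand between the two ends of the reaction? In the calculation, the transition state is early in both paths.

And the two products? The reaction energy in electronic energy between the separate, relaxed molecules of the two sides at ωB97M-V/def2-TZVP//B3LYP-D3(BJ)/def2-SVP in the gas phase on the substituted carbon at substituted nitrogen path, -72.1 kcal/mol, is higher than that on the substituted carbon at terminal nitrogen path, -74.5 kcal/mol.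

Finally, the barrier in electronic energy above the separated molecules at B3LYP-D3(BJ)/def2-SVP in the gas phase on the substituted carbon at terminal nitrogen path, 14.4 kcal/mol, is higher than that on the substituted carbon at substituted nitrogen path, 12.2 kcal/mol.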